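The bonds to be made and broken lie in the reaction `C[C@H:5]1[C:2](=[O:9])[CH2:1][CH:4]=[C:3]1Cc1ccccc1>>C/[CH:5]=[C:3](/Cc1ccccc1)[CH:4]=[CH2:1].[C-:2]#[O+:9]`: C5-C2 and C1-C2 break, C5-C3 and C4-C1 each rise to a double bond, and C3-C4 drops to a single bond. As drawn, from left to right, this step is a cheletropic loss of carbon monoxide from a cyclic ketone to a diene. The reactant is a cyclopentenone, a five-membered carbon ring that holds a ketone and one ring double bond. Its carbonyl carbon, C2, is bonded to O9, C1 and C5. C1 is a methylene carbon between C2 and C4, and C4 carries one hydrogen and is drawn double to C3. C3 bears a benzyl group. C5 bears a methyl group and one hydrogen, and it is the one stereocentre of the ketone. Two molecules stand on the product side. One is an open-chain conjugated diene whose four-carbon backbone runs C5, C3, C4, C1. C1 is its methylene end, and the methyl group on C5 is drawn trans to the benzyl group on C3 across C5-C3. The other is carbon monoxide, made up of C2 and O9, drawn with a triple bond, a formal negative charge on C2 and a formal positive charge on O9. One set of geometries, optimised at B3LYP-D3(BJ)/def2-SVP, serves both levels; by reaction energy is meant the difference between the separate, relaxed molecules of the two sides; the comparison is of electronic energies in the gas phase. At M06-2X/def2-TZVP this step's reaction energy is 24.9 kcal/mol; at ωB97M-V/def2-TZVP it is 26.6 kcal/mol, a shift of +1.7 kcal/mol. Among the 454 steps counted for this class, the median shift is +1.8 kcal/mol and eight of ten fall between +1.0 kcal/mol and +2.6 kcal/mol; among those counted, this step lies inside that span. For a further step of this class, add 1.8 kcal/mol to its reaction energy at M06-2X/def2-TZVP to estimate the one at ωB97M-V/def2-TZVP, usually to within 0.8 kcal/mol, that span's farthest reach from its median; such a margin covers the move from one level to the other and says nothing of the error left at the second. Worked on this step, 24.9 kcal/mol plus 1.8 kcal/mol makes 26.7 kcal/mol; at ωB97M-V/def2-TZVP the calculation gives 26.6 kcal/mol; the two values lie 0.1 kcal/mol apart, inside the margin.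

How often such an estimate holds was counted on some computed cases of the class; for further cases it may hold less often.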